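I read the drawing before anything else: `O=[c:2]1[o:3][n:6][c:1](-[c:5]2ccc(C3CCCC3)s2)[o:8]1>>O=[C:2]=[O:3].c1c[c:5]([N:6]=[C:1]=[O:8])sc1C1CCCC1`. On the left, C1 carries the thiophene ring through C5. That thiophene ring also bears a cyclopentyl group. C2 carries an exocyclic carbonyl oxygen. The left-hand ring has five members. Going round it, I meet C2, O3, N6, C1 and O8. On the right, C2 and O3 sit in carbon dioxide, and N6 stands between C5 and C1.

As drawn, from left to right, this step is a loss of carbon dioxide from a dioxazolone to an isocyanate (the Lossen type).

Four bonds are marked: C5-N6 forms, while C5-C1, N6-O3 and C2-O8 break. So the thiophene ring has to pass from C1 to N6, and C2 has to leave with O3.

From the structures one would expect the ring opening to be the demanding part. The forecaster reasoned that N6-O3 would give way at the outset. It reasoned that C2 would then be heading for linear carbon dioxide, so C2-O8 should stretch strongly at the saddle point. The forecaster argued that the shift of C5 would pay only once N6 had lost its oxygen. It expected C5-N6 to stay long at the saddle point and to close mainly beyond it. The forecaster pictured two stages: loss of carbon dioxide through the transition state, then the aryl shift as a hidden second phase with no barrier of its own. The forecaster reasoned that the thiophene ring would help through electron donation, but that breaking two ring bonds would still be costly. It guessed a barrier from that balance. It expected a central transition state with stretched ring bonds and a migration only beginning.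

Now I walk the path. Unless something else is named, barriers are counted from the minimum at the reactant end of the path and given in electronic energy, in the gas phase, at B3LYP-D3(BJ)/def2-SVP. The bond orders are of Wiberg's kind, in the IAO basis. I look at N6-O3 and C2-O8, and I find that at 25% of the stretch of the path in which the bonds change, the electronic energy at B3LYP-D3(BJ)/def2-SVP in the gas phase is 37.8 kcal/mol above the minimum at the reactant end of the path, with C5-N6 at 2.18 Å (bond order 0.13), C5-C1 at 1.49 Å (0.94), N6-O3 at 1.84 Å (0.50), C2-O8 at 1.91 Å (0.38).

Where does the transition state lie? The transition state comes at 32% of the stretch of the path in which the bonds change. The calculation offers a barrier that comes to 43.3 kcal/mol in electronic energy above the minimum at the reactant end of the path at ωB97M-V/def2-TZVP//B3LYP-D3(BJ)/def2-SVP in the gas phase. Beside it stands a barrier that comes to 39.5 kcal/mol in electronic energy above the minimum at the reactant end of the path at B3LYP-D3(BJ)/def2-SVP in the gas phase. The blind forecast of 32.0 kcal/mol for the barrier in electronic energy above the minimum at the reactant end of the path at B3LYP-D3(BJ)/def2-SVP in the gas phase came out 7.5 kcal/mol too low.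

How far have the bonds moved at that point? The blind forecast that the transition state would be central holds: the four forming and breaking bonds have made 44% of their change in bond order at the transition state, on average: by that measure (under 40% early, over 60% late) it is central; where it lies on the way, in per cent of the stretch, is another measure. I set the ring bonds beside C5-N6. At the transition state, N6-O3 is further along than C5-N6, and at the transition state, C5-N6 is less advanced than C2-O8. I add C5-C1. C5-C1 and C5-N6 are about equally far along at the transition state.

Do the bonds change together or one after the other? The blind forecast that C2-O8 would change before C5-N6 along the path holds: along the path C2-O8 changes before C5-N6. Along the path C5-N6 lags behind N6-O3. As for C5-C1, along the path C5-C1 lags behind C2-O8. I pin down C2-O8 and C5-N6 with one mark each. C2-O8 has made half of its change by 19% of the stretch of the path in which the bonds change, and C5-N6 has made half of its change by 54% of that stretch. On the shape of the path, the blind forecast that the path would run in two stages does not hold: the path has a single stage.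

Next I go to C5 and its partners N6 and C1, and I find that at 99% of the stretch of the path in which the bonds change, the electronic energy at B3LYP-D3(BJ)/def2-SVP in the gas phase is 14.2 kcal/mol below the minimum at the reactant end of the path, with C5-N6 at 1.43 Å (bond order 0.96), C5-C1 at 2.05 Å (0.09), N6-O3 at 2.75 Å (0.00), C2-O8 at 2.57 Å (0.01). The path goes on beyond the point at 99% of that stretch: the energy there is still 29.2 kcal/mol above the minimum at the product end of the path. Overall I get a reaction energy that comes to -43.4 kcal/mol in electronic energy between the minima at the two ends of the path at B3LYP-D3(BJ)/def2-SVP in the gas phase.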